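The forecaster thought of nucleophilicity on seeing `C[C:2](C)=[N+:8]=[N-:9].C/[CH:4]=[CH:6]\C1CCC1>>C[C:2]1(C)[N:8]=[N:9][C@H:6](C2CCC2)[C@@H:4]1C`: two methyl groups on C2 should make a more electron-rich dipole.

As drawn, from left to right, this step is a 1,3-dipolar cycloaddition of a diazo compound to an alkene.

Partner A is `C[C:2](C)=[N+:8]=[N-:9]`, which bears C2, N8 and N9, and partner B is `C/[CH:4]=[CH:6]\C1CCC1`, which bears C4 and C6.

Let us read the drawing on the board before we go further. C2 carries the two methyl groups and is bonded to N8, and N8 is bonded to the terminal N9. C4 carries a methyl group, C6 carries the cyclobutyl ring, and a double bond joins the two. Two bonds form, C2-C4 and N9-C6, and they close a ring of five atoms: C2, N8, N9, C6 and C4. C2-N8 and C4-C6 each drop to a single bond.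

Now we return to the forecaster's line of thought. The forecaster reasoned that the carbon end of partner A would want to attack the alkene. It expected C2-C4 to be the shorter of the two forming distances. The forecaster assumed that the methyl groups at C2 and C4 would make the approach at that end difficult. The cyclobutyl group on C6 should push against the incoming nitrogen as well. The forecaster argued that an unactivated alkene with no electron-withdrawing group would give a mediocre orbital match. It concluded that a fairly nucleophilic dipole and a poor alkene should meet at a barrier clearly above that of a bare terminal alkene. The forecaster pictured a loose transition state, and it expected the gem-dimethyl group and the cis substitution to loosen the forming bonds further. The forecaster reasoned that a strongly exothermic closure should give a transition state nearer the separated reactants than the product. It judged the transition state early.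

With that on the board, we turn to the calculation and start with the geometry. The saddle point carries a single imaginary frequency of 436i cm-1. In the optimised structure we read C2-C4 at 2.29 Å at the transition state. The forecast of 2.32 Å for C2-C4 turned out 0.03 Å too long, which counts as a hit. The second new bond stands with N9-C6 at 2.26 Å. The forecast of 2.38 Å for N9-C6 turned out 0.12 Å too long, which counts as a hit. For scale, the closed ring has C2-C4 at 1.55 Å at the product end of the path and N9-C6 at 1.49 Å.

Before we go on with the bonds, a word on terms: by bond order is meant the Wiberg bond order in the IAO basis, by charge the IAO charge, at B3LYP-D3(BJ)/def2-SVP. The two new bonds appear as C2-C4 with a bond order of 0.33 at the transition state and N9-C6 with a bond order of 0.30. The old framework shows C2-N8 with a bond order of 1.25, C4-C6 with a bond order of 1.55 and N8-N9 with a bond order of 2.25. How far have the new bonds come? C2-C4 has made 34% of its change in bond order, and N9-C6 has made 31% of its change in bond order. Averaging the pair, the two forming bonds have made 32% of their change in bond order on average. The blind forecast that the transition state would be early holds: the saddle point is early.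

Let us set the two new bonds side by side. C2-C4 and N9-C6 are about equally far along at the transition state, and the structure has a synchronicity of 0.94 at the transition state. Along the path the bonds change in one stage.

For the frontier orbitals, the gap from the HOMO of partner A to the LUMO of partner B at B3LYP-D3(BJ)/def2-SVP, 5.9 eV, is larger than the gap from the HOMO of partner B to the LUMO of partner A at B3LYP-D3(BJ)/def2-SVP, 5.5 eV.

We need energies now, and energies are given in electronic energy at ωB97M-V/def2-TZVP//B3LYP-D3(BJ)/def2-SVP in the gas phase and a barrier is counted from the separated molecules, unless something else is named. Bending partner A into its saddle geometry costs an electronic distortion energy of partner A of 18.6 kcal/mol at B3LYP-D3(BJ)/def2-SVP in the gas phase. For partner B the bill is an electronic distortion energy of partner B of 8.3 kcal/mol at B3LYP-D3(BJ)/def2-SVP in the gas phase. Against these two costs stands an electronic interaction energy of -16.1 kcal/mol between the two distorted partners at the transition state at B3LYP-D3(BJ)/def2-SVP in the gas phase. The 18.6 kcal/mol of electronic energy to distort partner A, the 8.3 kcal/mol of electronic energy to distort partner B and the electronic interaction energy of -16.1 kcal/mol between them add up to the barrier of 10.8 kcal/mol in electronic energy above the separated molecules at B3LYP-D3(BJ)/def2-SVP in the gas phase.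

Across the whole step, closing the ring comes with a -42.8 kcal/mol reaction energy at ωB97M-V/def2-TZVP//B3LYP-D3(BJ)/def2-SVP in the gas phase, in electronic energy, between the separate, relaxed molecules of the two sides.

Our last question on the board is the height of the climb, and the calculation gives a barrier of 14.0 kcal/mol at ωB97M-V/def2-TZVP//B3LYP-D3(BJ)/def2-SVP in the gas phase, in electronic energy, above the separated molecules. The blind forecast of 20.0 kcal/mol for the barrier in electronic energy above the separated molecules at ωB97M-V/def2-TZVP//B3LYP-D3(BJ)/def2-SVP in the gas phase turned out 6.0 kcal/mol too high.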